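Let us put the cyclopentyl member on the board: `CC(C)(C1CCCC1)[c:9]1[n:6][s:3][c:2](=O)[o:5]1>>CC(C)(C1CCCC1)[C:9]#[N+:6][S-:3].O=[C:2]=[O:5]`. The heterocycle on the left is a five-membered ring. Around it run C9, N6, S3, C2 and O5, and C2 carries a doubly bonded oxygen. Two ring bonds break, C9-O5 and S3-C2. Carbon dioxide leaves, and C9, N6 and S3 remain as the open chain drawn on the right. C9 carries a carbon with two methyl groups, and that carbon carries the cyclopentyl group. The partner, `CCC(=O)C(C)(C)[c:9]1[n:6][s:3][c:2](=O)[o:5]1`, has the propanoyl group on that same carbon. Nothing else differs. So the change sits one atom away from C9, on a carbon that neither makes nor breaks a bond.

What would we say from these drawings alone? The forecaster reasoned that the saturated carbon would insulate the group from the ring. The forecaster expected only inductive and through-space effects to remain. The cyclopentyl group was thought to offer a plain alkyl environment. In the propanoyl member the carbonyl should draw electron density from C9 and nudge the barrier up. The forecaster mistakenly thought that the propanoyl oxygen could sit near S3 and nudge the barrier down, though the ring holds S3 too far from that oxygen for a close contact. The forecaster judged these two effects to be small and opposed. The forecaster expected the two barriers to lie very close, with the propanoyl barrier marginally higher.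

For the energies, the level is ωB97M-V/def2-TZVP//B3LYP-D3(BJ)/def2-SVP in the gas phase and the energies are given in electronic energy, unless something else is named; a barrier is counted from the reactant at its lowest located minimum. The blind forecast that the two barriers would come out about the same does not hold: the barrier in electronic energy above the reactant at its lowest located minimum at ωB97M-V/def2-TZVP//B3LYP-D3(BJ)/def2-SVP in the gas phase for the cyclopentyl member, 36.5 kcal/mol, is lower than that for the propanoyl member, 38.6 kcal/mol. On the size of the gap, the blind forecast of 0.7 kcal/mol for the gap between the two barriers in electronic energy above the reactant at its lowest located minimum at ωB97M-V/def2-TZVP//B3LYP-D3(BJ)/def2-SVP in the gas phase came out 1.4 kcal/mol too small. Member against member, the barrier in electronic energy above the reactant at its lowest located minimum at ωB97M-V/def2-TZVP//B3LYP-D3(BJ)/def2-SVP in the gas phase of the cyclopentyl member lies 2.1 kcal/mol below that of the propanoyl member.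

Now we look at each transition state in turn. The bond orders are of Wiberg's kind, in the IAO basis, at B3LYP-D3(BJ)/def2-SVP. The group stands one carbon away from C9. The next bond to ask about is C9-O5, with S3-C2 beside it on the board. Starting from the propanoyl member, C9-O5 is further along than S3-C2 at the transition state of the propanoyl member. At the transition state of the cyclopentyl member, S3-C2 is less advanced than C9-O5.

We then ask how far each bond has come, and how evenly the two bonds change. The two members are about the same in the mean share of their change in bond order that the two breaking bonds have made, the share of its change in bond order that C9-O5 has made, the share of its change in bond order that S3-C2 has made and the synchronicity, all at the transition state. Where on the path do these saddle points stand? The transition state is late in both members. And where does the step end, with carbon dioxide and the open chain apart? The reaction energy in electronic energy between the separate, relaxed molecules of the two sides at ωB97M-V/def2-TZVP//B3LYP-D3(BJ)/def2-SVP in the gas phase for the cyclopentyl member, 19.7 kcal/mol, is lower than that for the propanoyl member, 22.1 kcal/mol.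

One more pair of barriers goes on the board. The cyclopentyl member shows a 30.9 kcal/mol barrier in electronic energy above the reactant at its lowest located minimum at B3LYP-D3(BJ)/def2-SVP in the gas phase for the cyclopentyl member. The propanoyl member shows a 31.9 kcal/mol barrier in electronic energy above the reactant at its lowest located minimum at B3LYP-D3(BJ)/def2-SVP in the gas phase for the propanoyl member.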